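`CC[O:6][C@@:3]1(COC(C)(C)C)[N:2]=[N:7]1>>CC[O:6][C:3]COC(C)(C)C.[N:2]#[N:7]`

`CCOC(=O)C[C@:3]1([O:6]CC)[N:2]=[N:7]1>>CCOC(=O)C[C:3][O:6]CC.[N:2]#[N:7]`

As drawn, from left to right, either reaction is a loss of dinitrogen from a diazirine to a carbene.

The tert-butoxy member and the ethoxycarbonyl member share their core and what happens to it. Each starting molecule has a three-membered ring made of one carbon and two nitrogens. The ring carbon is C3, and the two nitrogens, N2 and N7, are joined to each other by a double bond. In both members C3 also carries an ethoxy group, attached through its oxygen O6, and a methylene carbon. Two bonds break, C3-N2 and C3-N7, and no new bond is drawn between separate atoms. N2 and N7 leave as dinitrogen, a molecule with a triple bond, and C3 stays behind with two neighbours, O6 and the methylene carbon. That carbene is the second product of each member, and it keeps every group that the ring carbon carried. The one thing that differs is what hangs on the methylene carbon. In the tert-butoxy member it carries a tert-butoxy group, attached through oxygen. In the ethoxycarbonyl member it carries an ethoxycarbonyl group, attached through the carbonyl carbon. Neither group sits on a reacting atom: each stands on the methylene carbon next to C3.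

One set of geometries, from B3LYP-D3(BJ)/def2-SVP, serves both levels; all barriers here are electronic energies in the gas phase; a gap is called only where it is larger than 1.0 kcal/mol; both members' barriers are counted from the reactant at its lowest located minimum.

At B3LYP-D3(BJ)/def2-SVP, the tert-butoxy member has a barrier of 25.6 kcal/mol and the ethoxycarbonyl member one of 27.0 kcal/mol: the tert-butoxy member has the lower barrier, by 1.4 kcal/mol.

The tert-butoxy member's barrier stands at 21.4 kcal/mol and the ethoxycarbonyl member's at 24.0 kcal/mol at B3LYP-D3(BJ)/def2-TZVP, a gap of 2.6 kcal/mol with the tert-butoxy member as the lower.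

From B3LYP-D3(BJ)/def2-SVP to B3LYP-D3(BJ)/def2-TZVP the tert-butoxy member's barrier moves by -4.2 kcal/mol and the ethoxycarbonyl member's by -3.0 kcal/mol; the gap, the ethoxycarbonyl member's barrier less the tert-butoxy member's, goes from +1.4 kcal/mol to +2.6 kcal/mol: a move of 1.2 kcal/mol.

Among 102 counted pairs that 78 reactions of the class form, a single barrier moves by a median of 4.3 kcal/mol, the gap of a pair by a median of 0.3 kcal/mol, signs left aside; eight of ten gaps stay within 0.7 kcal/mol; of the 60 pairs whose gap is called at B3LYP-D3(BJ)/def2-SVP, the order at B3LYP-D3(BJ)/def2-TZVP is the same in 58, the reverse in none and too close to call in 2; the count takes in this pair too.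

If a further pair of this class is in question, the gap at B3LYP-D3(BJ)/def2-SVP carries over to B3LYP-D3(BJ)/def2-TZVP as it is, within 0.7 kcal/mol in eight cases of ten; against a gap's 0.3 kcal/mol, a barrier's own median move is 4.3 kcal/mol: twice as much or more; these numbers are on the change of level alone, not on how true either level is.

This pair's own move of the gap, 1.2 kcal/mol, lies beyond the 0.7 kcal/mol that covers eight cases of ten; the order of the two holds, with the tert-butoxy member the lower at B3LYP-D3(BJ)/def2-SVP as at B3LYP-D3(BJ)/def2-TZVP.

How often such an estimate holds was counted on some computed cases of the class; for further cases it may hold less often.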